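On the left of `CO[C:3]1=[CH:9]C[CH:4]=[CH:6]1.N#C[C:7]#[C:2]C#N>>CO[C:3]1=[CH:6][C@@H:4]2C[C@H:9]1[C:7](C#N)=[C:2]2C#N`, the ring molecule has a methoxy group on C3, next to the reacting carbon C9, and each reacting carbon of the alkyne, C7 and C2, bears a cyano group. As drawn, from left to right, this step is a Diels-Alder reaction with an alkyne as the dienophile. The left-hand molecule is a cyclopentadiene: a five-membered ring in which C9-C3 and C6-C4 are double bonds, C3-C6 is the single bond between them, and a methylene carbon links C9 and C4. C9, C4 and C6 each carry one hydrogen. The partner is dicyanoacetylene, with its C7-C2 triple bond between the two cyano groups. The right-hand side is one bicyclic molecule, `CO[C:3]1=[CH:6][C@@H:4]2C[C@H:9]1[C:7](C#N)=[C:2]2C#N`. C9-C7 forms and C4-C2 forms, the two new bonds of the step. No pair of atoms loses its bond outright. C9-C3 drops to a single bond, C6-C4 drops to a single bond, C3-C6 rises to a double bond, and C7-C2 drops to a double bond. The new six-membered ring runs C9, C7, C2, C4, C6, C3, with the methylene carbon linking C9 and C4 across it. C4 and C9 each end up with three bonds to carbon and one to hydrogen, and the drawing fixes the configuration at both. The two levels differ in how the energy is computed, not in the structures: the geometries are those of B3LYP-D3(BJ)/def2-SVP; electronic energies in the gas phase are used throughout; reaction energies are differences between the separate, relaxed molecules of the two sides. From B3LYP-D3(BJ)/def2-SVP to B3LYP-D3(BJ)/def2-TZVP this step's reaction energy goes from -41.7 kcal/mol to -36.4 kcal/mol, a shift of +5.3 kcal/mol. Among the 121 steps counted for this class, shifts run from +4.9 kcal/mol to +8.3 kcal/mol in eight cases of ten, with a median of +5.7 kcal/mol; among those counted, this step lies inside that span. With a further step of this class in hand, its reaction energy at B3LYP-D3(BJ)/def2-SVP plus 5.7 kcal/mol stands for the one at B3LYP-D3(BJ)/def2-TZVP, give or take 2.6 kcal/mol, that span's farthest reach from its median; the margin tells how well the one level can stand in for the other in this class, not how accurate either is. For this step the rule yields -41.7 kcal/mol plus 5.7 kcal/mol, that is -36.0 kcal/mol; at B3LYP-D3(BJ)/def2-TZVP the calculation gives -36.4 kcal/mol, 0.4 kcal/mol away, inside the margin.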